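Look at the board with me: `O=[C:6]([N:2]=[N+:5]=[N-:7])[CH2:9]CC(F)F>>[N:7]#[N:5].O=[C:6]=[N:2][CH2:9]CC(F)F`. The first thing the forecaster thought on seeing these structures was that three changes would run as one event.

The step drawn here, read from left to right, is a Curtius rearrangement.

What can you read off the drawing for yourself? On the left, C6 carries the oxygen, the chain carbon C9 and the nitrogen N2, and N2 leads on to N5 and N7. On the right, N5 and N7 stand alone as dinitrogen, C9 sits on N2, and C6 keeps its oxygen. So the C9-C6 bond breaks, the N2-N5 bond breaks, the new C9-N2 bond forms, C6-N2 rises to a double bond, and N5-N7 rises to a triple bond. Follow the chain away from C9 and you pass one further methylene carbon before you reach a difluoromethyl end.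

How high would the barrier be? The forecaster reasoned that the shift and the nitrogen loss would reinforce each other. It reasoned that a stretching N2-N5 bond should leave N2 electron-poor and pull C9 in. The forecaster judged that the difluoromethyl group should slightly lower the electron density on C9 through the chain. It concluded that C9 would be a marginally poorer migrating group than a plain alkyl carbon, so the barrier should sit a little above that of a simple alkyl analogue.

And the transition state? The forecaster expected C9-C6 to be lengthened only somewhat beyond a normal single bond. It expected C9-N2 to be still long, since the array of C6, N2 and C9 should only be getting established. The forecaster pictured C9 roughly midway between its origin and its destination, with N2-N5 strongly stretched. It concluded that the transition state would be central overall.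

Now put the drawing aside and open the calculation. The level is ωB97M-V/def2-TZVP//B3LYP-D3(BJ)/def2-SVP in the gas phase and the energies are given in electronic energy, unless something else is named; a barrier is counted from the reactant at its lowest located minimum.

So how high is the climb? The calculation gives a barrier in electronic energy above the reactant at its lowest located minimum at ωB97M-V/def2-TZVP//B3LYP-D3(BJ)/def2-SVP in the gas phase that comes to 28.4 kcal/mol. The blind forecast of 28.0 kcal/mol for the barrier in electronic energy above the reactant at its lowest located minimum at ωB97M-V/def2-TZVP//B3LYP-D3(BJ)/def2-SVP in the gas phase came out 0.4 kcal/mol too low, which counts as a hit.

For the step as a whole you get a reaction energy of -51.2 kcal/mol in electronic energy between the separate, relaxed molecules of the two sides at ωB97M-V/def2-TZVP//B3LYP-D3(BJ)/def2-SVP in the gas phase.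

Now the geometry, bond by bond. Take the carbon-carbon bond that has to break. The path opens with C9-C6 at 1.51 Å at the reactant end of the path. Next you see C9-C6 at 1.59 Å at the transition state. The forecast of 1.90 Å for C9-C6 came out 0.31 Å too long.

What about the new bond to nitrogen? It ends up as C9-N2 at 1.43 Å at the product end of the path. The optimised structure of the saddle point has C9-N2 at 2.17 Å at the transition state. The forecast of 2.05 Å for C9-N2 came out 0.12 Å too short, which counts as a hit.

The third bond, the one to the departing dinitrogen, runs from N2-N5 at 1.24 Å at the reactant end of the path to N2-N5 at 1.83 Å at the transition state.

What moves at the saddle point? You find a single imaginary frequency of 518i cm-1, and N2-N5 makes up 73% of the stretching of the three forming and breaking bonds in the imaginary mode. C9-N2 makes up 22% of the stretching of the three forming and breaking bonds in the imaginary mode, and C9-C6 makes up 5% of the stretching of the three forming and breaking bonds in the imaginary mode. The path has a single stage.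

How far has each bond come? For that question you need bond orders, and the bond orders are of Wiberg's kind, in the IAO basis and the charges are IAO charges, at B3LYP-D3(BJ)/def2-SVP. The saddle point carries a C9-N2 bond order of 0.17 at the transition state, with a C9-C6 bond order of 0.78 and an N2-N5 bond order of 0.45. Then look at the two bonds on their way to multiple bonds, where you read a C6-N2 bond order of 1.45 and an N5-N7 bond order of 2.89.

Set those values against the product side. C9-N2 has covered 16% of the way to its product bond order at the transition state, and C9-C6 has covered 21% of the way to its product bond order. N2-N5 has covered 69% of the way to its product bond order. The three forming and breaking bonds have made 36% of their change in bond order on average.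

And the overall look of the transition state? The blind forecast that the transition state would be central does not hold: the saddle point is early.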